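`C[C:4]1=[CH:1][S:9][C@@H:5]1Br>>C/[C:4]([CH:1]=[S:9])=[CH:5]\Br`

`CC(C)O[C@@H:5]1[C:4](C)=[CH:1][S:9]1>>CC(C)O/[CH:5]=[C:4](\C)[CH:1]=[S:9]`

The pair shown is made of two reactions of a single class: from left to right as drawn, a four-electron ring opening of a 2H-thiete each time.

In the bromo member and the isopropoxy member alike, the left-hand side is a four-membered ring of one sulfur atom and three carbon atoms, with a methyl group on one carbon of the ring double bond. That double bond joins C1 and C4, the methyl group stands on C4, and S9 links C1 to C5. The right-hand side of each is an open chain with the atom sequence S9, C1, C4, C5. The S9-C5 bond breaks, and the ring is gone. S9-C1 rises to a double bond. C4-C5 rises to a double bond. C1-C4 drops to a single bond. The one group changed is the substituent on C5: a bromine atom in the bromo member, an isopropoxy group bound through its oxygen in the isopropoxy member. On both sides this group sits directly on C5, an atom whose bonds change. On the left-hand side C5 is bonded to S9; on the right-hand side it is the chain end, doubly bonded to C4.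

Which member has the lower, that is the more negative, reaction energy is said only for differences above 1.0 kcal/mol; for both members the reaction energy is taken between the reactant and the product, each at its lowest located minimum, right-hand side less left-hand side; the structures of reactants and products were optimised once, at B3LYP-D3(BJ)/def2-SVP, and their harmonic frequencies come from that level too; the reaction energies compared come from the single level B3LYP-D3(BJ)/def2-SVP, for the gas phase; the conditions behind a free energy are an ideal gas at 1 atm for each molecule, and 298.15 K. The bromo member's reaction energy in electronic energy amounts to -9.9 kcal/mol, the isopropoxy member's to -15.8 kcal/mol, so that the isopropoxy member lies 5.9 kcal/mol lower. For the reaction energy in free energy the calculation returns -10.6 kcal/mol for the bromo member and -16.5 kcal/mol for the isopropoxy member; the two differ by 5.9 kcal/mol, with the isopropoxy member the lower. The isopropoxy member's reaction energy less the bromo member's equals the energy of an exchange on paper, in which the isopropoxy member's reaction runs forwards and the bromo member's backwards. Between electronic energy and free energy the shifts in reaction energy are -0.7 kcal/mol for the bromo member, -0.7 kcal/mol for the isopropoxy member; the difference is -5.9 kcal/mol both times: unchanged to the tenth. For 35 pairs from 31 reactions of the class, one reaction energy shifts by 0.4 kcal/mol and a pair's difference by 0.3 kcal/mol (median sizes); in eight pairs out of ten the difference changes by 0.7 kcal/mol at most; a lower member can be named in electronic energy in 26 pairs: in free energy the same member is lower in 26, the other in none, and the call is too close in none; that count includes this pair. If the pair is a new one of this class, estimate the difference in free energy by the one in electronic energy; eight times out of ten the two lie within 0.7 kcal/mol; in 26 of the 26 ranked pairs the lower member stays the same; the 0.3 kcal/mol of a difference compares with 0.4 kcal/mol for a reaction energy on its own: larger, though not double; the 0.7 kcal/mol reflects how the differences scatter, not how accurate the harmonic treatment is. In this pair the difference is the same to the tenth at both settings, within the rule's 0.7 kcal/mol; and the isopropoxy member keeps the lower reaction energy from electronic energy to free energy.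

How often such an estimate holds was counted on some computed cases of the class; for further cases it may hold less often.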